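Start with what the drawing shows: `CC(=O)O[C:5]([CH:2]=[CH2:4])=[CH2:6].Clc1ccccc1[CH:9]=[O:1]>>CC(=O)O[C:5]1=[CH:2][CH2:4][O:1][C@H:9](c2ccccc2Cl)[CH2:6]1`. The ester oxygen sits on C5, an inner diene carbon joined to the methylene end C6. Its neighbour C2 carries one hydrogen and leads to the other methylene end, C4. On the second molecule, the aldehyde carbon C9 carries a benzene ring with a chlorine on the carbon next to the point of attachment, and O1 is the aldehyde oxygen.

The step drawn here, read from left to right, is a hetero-Diels-Alder reaction of a diene with a heterodienophile.

Two bonds form, C6-C9 and C4-O1, and they close a six-membered ring that holds O1. In the same step C5-C2 rises to a double bond, C6-C5 and C2-C4 drop to single bonds, and C9-O1 drops to a single bond.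

From these structures one would expect a sluggish step. The forecaster reasoned that an aldehyde with no acid catalyst should be a poorer acceptor than an activated alkene. It reasoned that the ester group on the diene would give only modest donor activation. The forecaster argued that two pi bonds would be traded for two sigma bonds. It thought the strong carbon-oxygen pi bond and the lost conjugation between aldehyde and ring would make the step less exothermic than an all-carbon case.

Here the level is ωB97M-V/def2-TZVP//B3LYP-D3(BJ)/def2-SVP in the gas phase, energies are told in electronic energy and a barrier is measured from the separated molecules, save where something else is named. The path computed for this step runs through the exo saddle point, though the endo one is lower in energy. The calculation puts the saddle point at a barrier of 22.9 kcal/mol above the separated molecules, in electronic energy at ωB97M-V/def2-TZVP//B3LYP-D3(BJ)/def2-SVP in the gas phase. The blind forecast of 27.0 kcal/mol for the barrier in electronic energy above the separated molecules at ωB97M-V/def2-TZVP//B3LYP-D3(BJ)/def2-SVP in the gas phase was 4.1 kcal/mol too high.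

The two partners also form a complex at the start of the path, and this gives a second place to count from. That starting point carries a barrier of 27.9 kcal/mol above the complex of the two partners, in electronic energy at ωB97M-V/def2-TZVP//B3LYP-D3(BJ)/def2-SVP in the gas phase. Counted from the complex of the two partners the barrier in electronic energy at B3LYP-D3(BJ)/def2-SVP in the gas phase is 7.3 kcal/mol higher than counted from the separated molecules. One caution: in a basis of this size each partner borrows the other's basis functions once the two are close, which lowers the complex and the transition state by a few kcal/mol against the separated molecules (basis-set superposition).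

Now the choice of method. One set of structures, the saddle point and the minima on both sides as optimised at B3LYP-D3(BJ)/def2-SVP, gives a barrier in electronic energy above the separated molecules in the gas phase of 18.4 kcal/mol at B3LYP-D3(BJ)/def2-SVP, 26.4 kcal/mol at B3LYP/6-31G(d), 20.5 kcal/mol at M06-2X/6-31G(d), 22.1 kcal/mol at ωB97X-D/def2-SVP and 22.9 kcal/mol at ωB97M-V/def2-TZVP. Each method can also be set against the one that made the geometries. From B3LYP-D3(BJ)/def2-SVP to B3LYP/6-31G(d)//B3LYP-D3(BJ)/def2-SVP the barrier, counted from the separated molecules, rises by 8.0 kcal/mol; both barriers are in electronic energy in the gas phase. Next, from B3LYP-D3(BJ)/def2-SVP to M06-2X/6-31G(d)//B3LYP-D3(BJ)/def2-SVP the barrier, counted from the separated molecules, rises by 2.1 kcal/mol; both barriers are in electronic energy in the gas phase. Then, from B3LYP-D3(BJ)/def2-SVP to ωB97X-D/def2-SVP//B3LYP-D3(BJ)/def2-SVP the barrier, counted from the separated molecules, rises by 3.7 kcal/mol; both barriers are in electronic energy in the gas phase.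

Last comes the surrounding medium. At B3LYP-D3(BJ)/def2-SVP, in electronic energy, a conductor-like polarizable continuum model of toluene in place of the gas phase moves the barrier, counted from the separated molecules, by 0.1 kcal/mol: the two values count as about the same. With the second model for that solvent, at B3LYP-D3(BJ)/def2-SVP, in electronic energy, the SMD (solvation model based on density) continuum model of toluene in place of the gas phase moves the barrier, counted from the separated molecules, by 0.0 kcal/mol: the two values count as about the same. Moving to the other solvent, at B3LYP-D3(BJ)/def2-SVP, in electronic energy, a conductor-like polarizable continuum model of acetonitrile in place of the gas phase moves the barrier, counted from the separated molecules, by 0.2 kcal/mol: the two values count as about the same. And with its second model, at B3LYP-D3(BJ)/def2-SVP, in electronic energy, the SMD (solvation model based on density) continuum model of acetonitrile in place of the gas phase moves the barrier, counted from the separated molecules, by 0.5 kcal/mol: the two values count as about the same.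

That leaves where the step leads. The step ends with a reaction energy that comes to -23.6 kcal/mol between the minima at the two ends of the path, in electronic energy at ωB97M-V/def2-TZVP//B3LYP-D3(BJ)/def2-SVP in the gas phase. The geometry method has a reaction energy that comes to -18.7 kcal/mol between the minima at the two ends of the path, in electronic energy at B3LYP-D3(BJ)/def2-SVP in the gas phase. The two sides also show a reaction energy that comes to -27.7 kcal/mol between the separate, relaxed molecules of the two sides, in electronic energy at ωB97M-V/def2-TZVP//B3LYP-D3(BJ)/def2-SVP in the gas phase. The blind forecast of -18.0 kcal/mol for the reaction energy in electronic energy between the separate, relaxed molecules of the two sides at ωB97M-V/def2-TZVP//B3LYP-D3(BJ)/def2-SVP in the gas phase was 9.7 kcal/mol too high.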